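`N#CC/[CH:2]=[S+:5]/[O-:9].C[C:3]#[C:7]c1ccoc1>>C[C:3]1=[C:7](c2ccoc2)[O:9][S:5][C@H:2]1CC#N`

`C1CC1/[CH:2]=[S+:5]/[O-:9].C[C:3]#[C:7]c1ccoc1>>C[C:3]1=[C:7](c2ccoc2)[O:9][S:5][C@@H:2]1C1CC1`

Each of the two reactions drawn here, read from left to right, is a 1,3-dipolar cycloaddition of a sulfine (a thiocarbonyl oxide) to an alkyne.

The two structures differ at one place, the group on C2: the cyanomethyl member carries a methylene bearing a cyano group there, and the cyclopropyl member carries a three-membered carbon ring joined through one of its carbons. In each member the sulfine is a chain of three atoms, C2, S5 and O9, with C2 doubly bonded to S5, a formal positive charge on S5 and a formal negative charge on O9; C2 also bears one hydrogen. The alkyne is the same molecule in both members: C3 carries a methyl group, C7 carries a furan ring, and the two share a triple bond. Two bonds form, C2-C3 and O9-C7, and none breaks as drawn. C2-S5 drops to a single bond and C3-C7 drops to a double bond. The varied group sits directly on an atom that gains a bond. Each product is a neutral five-membered ring of C2, C3, C7, O9 and S5, in which C2 is a stereocentre.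

All barriers here come from one level, B3LYP-D3(BJ)/def2-SVP, in the gas phase; the two barriers have the same kind of zero: the separated molecules; a gap is called only where it is larger than 1.0 kcal/mol; both kinds of energy rest on the geometries computed at B3LYP-D3(BJ)/def2-SVP, and the harmonic frequencies are computed there too; the free energies are for 298.15 K, each molecule taken as an ideal gas at 1 atm; two freely moving molecules have become one body at the saddle point, which trades translation and rotation for vibration, and the free energy counts this trade where the electronic energy does not.

In electronic energy the calculation gives 12.2 kcal/mol for the cyanomethyl member and 14.0 kcal/mol for the cyclopropyl member; the cyanomethyl member's is the lower by 1.8 kcal/mol.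

In free energy the barrier is 26.4 kcal/mol for the cyanomethyl member and 28.8 kcal/mol for the cyclopropyl member: the cyanomethyl member has the lower barrier, by 2.4 kcal/mol.

From electronic energy to free energy the cyanomethyl member's barrier moves by +14.2 kcal/mol and the cyclopropyl member's by +14.8 kcal/mol; with its sign, as the cyclopropyl member's barrier less the cyanomethyl member's, the gap reads +1.8 kcal/mol and then +2.4 kcal/mol: a move of 0.6 kcal/mol.

With 562 pairs of 457 reactions of this class counted, by size, the median move is 13.5 kcal/mol for a barrier and 0.4 kcal/mol for a gap, and eight gaps of ten move by 0.7 kcal/mol or less; where the gap is called in electronic energy, in 276 pairs, the order holds in free energy in 221, turns in none and is too close to call in 55; this pair is one of those counted.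

As for a further pair of this class, what the gap is in electronic energy serves as the estimate in free energy, and eight of ten stay within 0.7 kcal/mol of that; against a gap's 0.4 kcal/mol, a barrier's own median move is 13.5 kcal/mol: twice as much or more; these numbers are on the change of the kind of energy alone, not on how true the harmonic treatment is.

Worked on this pair: a move of 0.6 kcal/mol, within the allowance of 0.7 kcal/mol; the cyanomethyl member has the lower barrier in electronic energy and in free energy alike: the order holds.

How often such an estimate holds was counted on some computed cases of the class; for further cases it may hold less often.

A basis as small as def2-SVP describes oxidised sulfur poorly. Outside that comparison, on the same geometries, the more reliable ωB97M-V/def2-TZVP gives electronic barriers of 22.4 kcal/mol for the cyanomethyl member and 24.0 kcal/mol for the cyclopropyl member.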